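Let us put on the board what the forecaster could see: the two drawn structures, the list of bonds that change, the method and the medium. What it could see nothing of is any number from the calculation. The reactant is `C=[CH:3][CH:4](O)[CH:2]1N[C:9]1=O`, the product `C=[CH:3][C:9](=O)N/[CH:2]=[CH:4]/O`.

We read the drawing for ourselves. In the reactant a ring of three atoms holds C2, the nitrogen and the carbonyl carbon C9. C2 carries C4, and C4 carries a hydroxyl group and the vinyl carbon C3. In the product the small ring is gone. C9-C2 breaks, C4-C3 breaks, and C9-C3 forms, so the vinyl group now sits on the carbonyl carbon. C4-C2 rises to a double bond. The four reacting atoms C2, C4, C3 and C9 make up a ring of four atoms at the transition state.

Now the forecaster's reasoning. The forecaster reasoned that opening the small ring and gaining two conjugated units should drive the step. It thought that the hydroxyl group would steady positive character on C4 as the vinyl group leaves. It reasoned that the nitrogen lone pair would do the same for C9. The forecaster argued that breaking two bonds to make one, with a vinyl group shifting while a ring opens, should nonetheless cost a good deal of reorganisation, and that the barrier should reflect this. To the forecaster the helping groups would keep that cost within bounds. For the position, the forecaster concluded that the transition state should be central. It pictured C4-C3 as stretched but not yet broken, and it expected the C9-C3 contact to be the somewhat longer of the two.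

What does the saddle point look like? The calculation gives C9-C2 at 1.62 Å and C4-C3 at 1.93 Å and C9-C3 at 1.85 Å at the transition state. We compare the vinyl carbon's two contacts: C4-C3 at the transition state, 1.93 Å, is longer than C9-C3, 1.85 Å. The forecaster's guess that C9-C3 would be the longer of the two does not hold. Before we turn from lengths to bond orders, a word on definitions: the bond orders are of Wiberg's kind, in the IAO basis and the charges are IAO charges, at B3LYP-D3(BJ)/def2-SVP on the data set's geometries. The calculation then gives a bond order of 0.50 for C4-C3 at the transition state and a bond order of 0.52 for C9-C3. For the ring bond we find a bond order of 0.64 for C9-C2, and beside it a bond order of 1.10 for C4-C2. On how far each has come: C9-C2 stands at 30% of its change in bond order, and C9-C3 stands at 54% of its change in bond order. For the vinyl carbon's old bond, C4-C3 stands at 50% of its change in bond order. As an overall figure, on average the three forming and breaking bonds stand at 45% of their change in bond order. The charges at the four corners are 0.43 e on C9, -0.24 e on C3 and 0.16 e on C4, with -0.16 e on C2.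

How high does this four-membered arrangement sit? Our convention: barriers are counted from the reactant as the data set optimised it on its own; unless something else is named they are given in electronic energy, in the gas phase, at B3LYP-D3/TZVP. The saddle point and the energies, at B3LYP-D3/TZVP, come from the RGD1 data set, which assigned the saddle point to this reaction with a trained classifier and reports no path followed from it at a DFT level; ours, on the data set's geometries, are the bond orders and charges, at B3LYP-D3(BJ)/def2-SVP. The data set lists this step in the opposite direction: the side told here as the reactant is the one that it lists as the product, and the barrier told here is counted from the data set's own energies of the saddle point and of that side. The calculation gives a barrier in electronic energy at B3LYP-D3/TZVP in the gas phase (above the reactant as the data set optimised it on its own) that comes to 72.9 kcal/mol. Between the two sides it gives a reaction energy of -33.8 kcal/mol in electronic energy at B3LYP-D3/TZVP in the gas phase (between the molecules of the two sides, each as the data set optimised it on its own). For the way back we get a 106.7 kcal/mol reverse barrier in electronic energy at B3LYP-D3/TZVP in the gas phase (above the product as the data set optimised it on its own).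

Now we go down the board item by item. On the position of the saddle point: the blind forecast that the transition state would be central holds: this is a central transition state. On the breaking bond to the vinyl carbon: the blind forecast of 2.05 Å for C4-C3 at the transition state was 0.12 Å too long, which counts as a hit. On the forming bond: the forecast of 2.25 Å for C9-C3 was 0.40 Å too long. On the height: the blind forecast of 38.0 kcal/mol for the barrier in electronic energy at B3LYP-D3/TZVP in the gas phase (above the reactant as the data set optimised it on its own) was 34.9 kcal/mol too low.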